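In `CO[C:8](=[O:6])[CH-:3][N+:7]#[C:2]c1ccncc1>>CO[c:8]1[o:6][c:2](-c2ccncc2)[n:7][cH:3]1` one bond has to be made, C2-O6, and as drawn none has to be broken. As drawn, from left to right, this step is a ring closure of a C-acyl nitrile ylide to an oxazole.

Read the left side atom by atom. C2 carries the pyridine ring and is joined by a triple bond to N7, which bears the formal positive charge. N7 is bonded to C3, a carbon with one hydrogen and the formal negative charge. C3 is bonded to C8, the carbon of the ester group, and O6 is the carbonyl oxygen on C8, with the methoxy group as the other substituent there. A new link from O6 to C2 closes a five-membered ring of O6, C2, N7, C3 and C8, the ring drawn on the right, where the methoxy group stays on C8 and the pyridine ring stays on C2. Around that ring the drawing changes as well: C3-C8 gains double-bond character, while C2-N7, triple on the left, and C8-O6, double on the left, become ring bonds on the right.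

The saddle point and the minima on both sides were optimised at B3LYP-D3(BJ)/def2-SVP, and every other level in this discussion is a single point on those geometries. Two questions stay open. How high is the barrier to this ring closure at the level of the geometry? And how far does that number differ at the other levels, on those same structures?

Energies are given in electronic energy at B3LYP-D3(BJ)/def2-SVP in the gas phase and a barrier is counted from the reactant at its lowest located minimum, unless something else is named. The shifts come ahead of the barriers themselves, and the discussion is confined to this saddle point. With B3LYP-D3(BJ)/def2-SVP as the reference, M06-2X/def2-TZVP//B3LYP-D3(BJ)/def2-SVP gives a barrier, counted from the reactant at its lowest located minimum, that is 1.5 kcal/mol higher, in electronic energy in the gas phase. Next in the series, with B3LYP-D3(BJ)/def2-SVP as the reference, ωB97M-V/def2-TZVP//B3LYP-D3(BJ)/def2-SVP moves the barrier, counted from the reactant at its lowest located minimum, by no more than 0.4 kcal/mol, in electronic energy in the gas phase: the two values count as about the same.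

The barriers themselves now stand in the same order of levels, with the level of the geometry at their head. Keeping the structures of the saddle point and of the minima on both sides as B3LYP-D3(BJ)/def2-SVP gave them, the barrier in electronic energy above the reactant at its lowest located minimum in the gas phase is 5.8 kcal/mol at B3LYP-D3(BJ)/def2-SVP, 7.3 kcal/mol at M06-2X/def2-TZVP, 5.4 kcal/mol at ωB97M-V/def2-TZVP and 6.8 kcal/mol at ωB97X-D/6-311+G(d,p).

The other end of the path remains. Set the product `COc1cnc(-c2ccncc2)o1` against the reactant `COC(=O)[CH-][N+]#Cc1ccncc1`, and the calculation gives a -24.7 kcal/mol reaction energy between the reactant and the product, each at its lowest located minimum, in electronic energy at B3LYP-D3(BJ)/def2-SVP in the gas phase. The first single point carries a -30.7 kcal/mol reaction energy between the reactant and the product, each at its lowest located minimum, in electronic energy at M06-2X/def2-TZVP//B3LYP-D3(BJ)/def2-SVP in the gas phase. The second carries a -32.2 kcal/mol reaction energy between the reactant and the product, each at its lowest located minimum, in electronic energy at ωB97M-V/def2-TZVP//B3LYP-D3(BJ)/def2-SVP in the gas phase. The third carries a -28.8 kcal/mol reaction energy between the reactant and the product, each at its lowest located minimum, in electronic energy at ωB97X-D/6-311+G(d,p)//B3LYP-D3(BJ)/def2-SVP in the gas phase.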